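Two bonds have to break in `N#Cc1cccc([C@@H:8]2[CH:5]=[CH:6][CH2:7][S@:2](=O)[O:9]2)c1>>N#Cc1cccc(/[CH:8]=[CH:5]/[CH:6]=[CH2:7])c1.O=[S:2]=[O:9]`: C7-S2 and C8-O9. Three others change from single to double, and one changes from double to single. C7-C6 rises to a double bond, C5-C8 rises to a double bond, and O9-S2 rises to a double bond, while C6-C5 drops to a single bond. No new link between separate atoms appears in the drawing; every change lies inside one ring or cuts it open.

That ring has six atoms, which run C8, C5, C6, C7, S2, O9 and back to C8. C8 carries one hydrogen and a benzene ring with a cyano group in the meta position. C7 is a methylene group, and S2 bears a second oxygen outside the ring. C8 and S2 are both drawn as stereocentres in the reactant. Neither remains a stereocentre on the right-hand side, where C7 is a methylene end of the chain, the new double bond at C8 is drawn trans, and S2 and O9 leave as part of sulfur dioxide.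

The step drawn here, read from left to right, is a retro-hetero-Diels-Alder loss of sulfur dioxide from a sultine to a diene.

Four things are open. How many stages does the path have? Where on it does the transition state lie? How high is the barrier? At what point does each of the two breaking bonds reach the midpoint of its change?

To follow the molecule along the path, a common footing is needed: the level is B3LYP-D3(BJ)/def2-SVP in the gas phase and the energies are given in electronic energy, unless something else is named; a barrier is counted from the minimum at the reactant end of the path, and the bond orders are of Wiberg's kind, in the IAO basis.

The stages come to hand at once: the path has a single stage. The place of the saddle point comes next: the transition state lies at 41% of the stretch of the path in which the bonds change. In the calculation this transition state is endo, and the reacting atoms form a ring of six atoms. The two breaking bonds are the place to look in the molecule there: 41% into the stretch of the path in which the bonds change, the electronic energy at B3LYP-D3(BJ)/def2-SVP in the gas phase stands at 17.1 kcal/mol above the minimum at the reactant end of the path; C7-S2 is 2.20 Å long (bond order 0.47), C8-O9 is 1.96 Å long (0.41). The path's own barrier comes out as a 17.1 kcal/mol barrier in electronic energy above the minimum at the reactant end of the path at B3LYP-D3(BJ)/def2-SVP in the gas phase. Beside it stands a 20.6 kcal/mol barrier in electronic energy above the minimum at the reactant end of the path at ωB97M-V/def2-TZVP//B3LYP-D3(BJ)/def2-SVP in the gas phase.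

Judged by how far the bond changes have come, the transition state is central. The next matter is the course of each breaking bond over the stretch as a whole: C7-S2 reaches half of its change at 43% of the stretch of the path in which the bonds change, and C8-O9 reaches half of its change at 37% of that stretch.

The remaining place to inspect is the close of that stretch, with the same two links between the carbon chain and the sulfur dioxide unit in view: 99% into the stretch of the path in which the bonds change, the electronic energy at B3LYP-D3(BJ)/def2-SVP in the gas phase stands at 6.9 kcal/mol above the minimum at the reactant end of the path; C7-S2 is 2.79 Å long (bond order 0.09), C8-O9 is 2.57 Å long (0.05). The point at 99% of that stretch is not the path's end: its energy stands 2.2 kcal/mol above the minimum at the product end of the path. For the step as drawn, the calculation gives a 4.7 kcal/mol reaction energy in electronic energy between the minima at the two ends of the path at B3LYP-D3(BJ)/def2-SVP in the gas phase.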